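The bonds to be made and changed in this step carry their atom labels in the reaction as drawn: `C1CC[CH:7]=[N+:4]([O-:9])C1.C[N:6]=[CH2:2]>>C[N:6]1[C@@H:7]2CCCC[N:4]2[O:9][CH2:2]1`. The step drawn here, read from left to right, is a 1,3-dipolar cycloaddition of a nitrone to an imine. The nitrone `[O-:9][N+:4]1=[CH:7]CCCC1` is a six-membered ring in which N4 and C7 are joined by a double bond. N4 carries a formal positive charge and bears O9, which carries a formal negative charge. C7 bears one hydrogen, and a chain of four methylene groups links C7 to N4 around the ring. The imine `[CH2:2]=[N:6]C` has its double bond between N6 and C2. N6 bears a methyl group, and C2 is a methylene end.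

Two bonds form. C7-N6 joins the ring carbon of the nitrone to the imine nitrogen, and O9-C2 joins the nitrone oxygen to the methylene carbon of the imine. C7-N4 drops to a single bond, and N6-C2 drops to a single bond. O9-N4 is drawn as a single bond on both sides. The transition state is endo, and at this saddle point the reacting atoms C7, N4, O9, C2 and N6 form a ring of five atoms.

The product `C[N:6]1[CH2:2][O:9][N:4]2CCCC[C@@H:7]12` carries no formal charges. Its new five-membered ring shares the C7-N4 bond with the six-membered ring. C7 now bears N4, N6, one hydrogen and the ring chain, and its configuration is drawn as a defined stereocentre. C2 now bears O9 and N6, and N6 bears C7, C2 and its methyl group.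

Both barriers are electronic energies in the gas phase, counted from the separated molecules, on geometries from B3LYP-D3(BJ)/def2-SVP. From B3LYP-D3(BJ)/def2-SVP to ωB97M-V/def2-TZVP this step's barrier goes from 3.8 kcal/mol to 7.6 kcal/mol: by +3.8 kcal/mol. For that change the class's median is +3.3 kcal/mol over 56 steps computed alike; eight of ten lie between +2.1 kcal/mol and +4.5 kcal/mol; this step lies inside that span. A next step of this class computed alike: its barrier at B3LYP-D3(BJ)/def2-SVP plus the class's median, give or take 1.2 kcal/mol, is what to expect at ωB97M-V/def2-TZVP: it held in eight of ten or more of these steps. This step's own sum, 7.1 kcal/mol, misses its barrier at ωB97M-V/def2-TZVP by 0.5 kcal/mol: within the allowance; without the median added the miss is 3.8 kcal/mol; this step is itself among the 56 steps counted.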